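`O=C(c1ccc[c:4]([N+:8]#[C-:6])c1)C(F)(F)F`

Notes to self, one saddle point at several levels. Start with what sits on the reacting atoms. C4 is a carbon of a benzene ring and carries the isocyano group: N8 is bound to the ring and has the formal positive charge, C6 is the terminal carbon with the formal negative charge, and the two are joined by a triple bond. Exactly one ring carbon stands between C4 and the ring carbon that bears the ketone, whose carbonyl carbon also carries the trifluoromethyl group. The drawn step: `O=C(c1ccc[c:4]([N+:8]#[C-:6])c1)C(F)(F)F>>O=C(c1ccc[c:4]([C:6]#[N:8])c1)C(F)(F)F`. Comparing the two sides, C4-C6 forms and C4-N8 breaks. C6 and N8 stay triply bonded, the formal charges are gone on the right, and the ketone and the trifluoromethyl group are the same on both sides. The step drawn here, read from left to right, is a rearrangement of an isocyanide to a nitrile.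

The saddle point and the minima on both sides were optimised at B3LYP-D3(BJ)/def2-SVP. Every other level in these notes is a single point on those geometries. Two questions stay open. How far does the barrier differ from one level to the next? And what is the energy gap between the two sides of the step at each level? For the convention in these notes: what follows is electronic energy at B3LYP-D3(BJ)/def2-SVP in the gas phase wherever nothing else is named, with each barrier counted from the reactant at its lowest located minimum.

Shifts come ahead of the barriers, each counted from the geometry's own level. First a change of basis set alone. Going from B3LYP-D3(BJ)/def2-SVP to B3LYP-D3(BJ)/def2-TZVP//B3LYP-D3(BJ)/def2-SVP, in electronic energy in the gas phase, lowers the barrier, counted from the reactant at its lowest located minimum, by 2.8 kcal/mol. Next a change of functional and of basis set at once. Going from B3LYP-D3(BJ)/def2-SVP to M06-2X/6-31G(d)//B3LYP-D3(BJ)/def2-SVP, in electronic energy in the gas phase, lowers the barrier, counted from the reactant at its lowest located minimum, by 3.9 kcal/mol. Last the second functional paired with the basis set of the first shift. Going from B3LYP-D3(BJ)/def2-SVP to M06-2X/def2-TZVP//B3LYP-D3(BJ)/def2-SVP, in electronic energy in the gas phase, lowers the barrier, counted from the reactant at its lowest located minimum, by 4.3 kcal/mol.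

Now the heights themselves, in the same order of levels, headed by the geometry's own level. What does it take to reach the saddle point at each of the four? On the geometries optimised at B3LYP-D3(BJ)/def2-SVP, the saddle point's and those of the minima on both sides, the barrier in electronic energy above the reactant at its lowest located minimum in the gas phase comes to 42.4 kcal/mol at B3LYP-D3(BJ)/def2-SVP, 39.6 kcal/mol at B3LYP-D3(BJ)/def2-TZVP, 38.5 kcal/mol at M06-2X/6-31G(d) and 38.1 kcal/mol at M06-2X/def2-TZVP.

Now the two ends of the step, the same minima at the same four levels. The geometry's own level has a reaction energy of -19.0 kcal/mol in electronic energy between the separate, relaxed molecules of the two sides at B3LYP-D3(BJ)/def2-SVP in the gas phase. The change of basis set alone gives a reaction energy of -20.6 kcal/mol in electronic energy between the separate, relaxed molecules of the two sides at B3LYP-D3(BJ)/def2-TZVP//B3LYP-D3(BJ)/def2-SVP in the gas phase. The change of functional and basis set at once gives a reaction energy of -19.3 kcal/mol in electronic energy between the separate, relaxed molecules of the two sides at M06-2X/6-31G(d)//B3LYP-D3(BJ)/def2-SVP in the gas phase. The second functional with the basis set of the first shift gives a reaction energy of -18.9 kcal/mol in electronic energy between the separate, relaxed molecules of the two sides at M06-2X/def2-TZVP//B3LYP-D3(BJ)/def2-SVP in the gas phase.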